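How high is the barrier for `[N-:5]=[N+:7]=[O:4].CCC[C:2](C)=[CH2:9]>>CCC[C@:2]1(C)[O:4][N:7]=[N:5][CH2:9]1`, and how much does that number depend on the level of theory?

Let us start with the bonds. O4-C2 and N5-C9 are the two bonds that form. O4 is the oxygen end of the small molecule, and it joins C2, the alkene carbon that carries the methyl and the propyl group. N5 is the nitrogen end, and it joins C9, the methylene end of the alkene. No bond is drawn as broken. O4-N7 drops to a single bond, and C2-C9 drops to a single bond. The drawn product is a ring of five atoms: C2, O4, N7, N5 and C9.

As drawn, from left to right, this step is a 1,3-dipolar cycloaddition of nitrous oxide to an alkene.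

At the saddle point, the reacting atoms form a ring of five atoms. That saddle point and the minima on both sides were optimised at B3LYP-D3(BJ)/def2-SVP, and every other level in this answer is a single point on those geometries. Two questions are now open. How high is the barrier at the level of the geometries? And what does each of the other levels give for the same structures?

The level is B3LYP-D3(BJ)/def2-SVP in the gas phase, the energies are given in electronic energy and a barrier is counted from the separated molecules, unless something else is named. For the saddle point, the calculation gives a 22.1 kcal/mol barrier at B3LYP-D3(BJ)/def2-SVP in the gas phase, in electronic energy, above the separated molecules. The step as a whole comes out with a -9.7 kcal/mol reaction energy at B3LYP-D3(BJ)/def2-SVP in the gas phase, in electronic energy, between the separate, relaxed molecules of the two sides.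

Now we keep the geometries and take the other levels one at a time, beginning with B3LYP/6-31G(d). What does the step look like there? The saddle point appears with a 24.2 kcal/mol barrier at B3LYP/6-31G(d)//B3LYP-D3(BJ)/def2-SVP in the gas phase, in electronic energy, above the separated molecules. For the step as a whole, the computed value is a -10.1 kcal/mol reaction energy at B3LYP/6-31G(d)//B3LYP-D3(BJ)/def2-SVP in the gas phase, in electronic energy, between the separate, relaxed molecules of the two sides. Going from B3LYP-D3(BJ)/def2-SVP to B3LYP/6-31G(d)//B3LYP-D3(BJ)/def2-SVP, in electronic energy in the gas phase, raises the barrier, counted from the separated molecules, by 2.1 kcal/mol.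

The basis set stays in place for the next name, B3LYP-D3(BJ)/6-31G(d). What do the same structures give now? Here the saddle point stands at a 19.8 kcal/mol barrier at B3LYP-D3(BJ)/6-31G(d)//B3LYP-D3(BJ)/def2-SVP in the gas phase, in electronic energy, above the separated molecules. The two ends of the step are separated by a -14.2 kcal/mol reaction energy at B3LYP-D3(BJ)/6-31G(d)//B3LYP-D3(BJ)/def2-SVP in the gas phase, in electronic energy, between the separate, relaxed molecules of the two sides. Going from B3LYP-D3(BJ)/def2-SVP to B3LYP-D3(BJ)/6-31G(d)//B3LYP-D3(BJ)/def2-SVP, in electronic energy in the gas phase, lowers the barrier, counted from the separated molecules, by 2.3 kcal/mol.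

That basis set stays in place for the next single points, which yield a 25.1 kcal/mol barrier at M06-2X/6-31G(d)//B3LYP-D3(BJ)/def2-SVP in the gas phase, in electronic energy, above the separated molecules. The step as a whole comes to a -19.9 kcal/mol reaction energy at M06-2X/6-31G(d)//B3LYP-D3(BJ)/def2-SVP in the gas phase, in electronic energy, between the separate, relaxed molecules of the two sides. Going from B3LYP-D3(BJ)/def2-SVP to M06-2X/6-31G(d)//B3LYP-D3(BJ)/def2-SVP, in electronic energy in the gas phase, raises the barrier, counted from the separated molecules, by 3.0 kcal/mol.

One name remains, ωB97X-D/def2-SVP, and its basis set is the one used for the geometries. What does it give? The saddle point now lies at a 26.8 kcal/mol barrier at ωB97X-D/def2-SVP//B3LYP-D3(BJ)/def2-SVP in the gas phase, in electronic energy, above the separated molecules. The whole step has a -13.9 kcal/mol reaction energy at ωB97X-D/def2-SVP//B3LYP-D3(BJ)/def2-SVP in the gas phase, in electronic energy, between the separate, relaxed molecules of the two sides. Going from B3LYP-D3(BJ)/def2-SVP to ωB97X-D/def2-SVP//B3LYP-D3(BJ)/def2-SVP, in electronic energy in the gas phase, raises the barrier, counted from the separated molecules, by 4.7 kcal/mol.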